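State, for the step `C[S:8][O:6][C@@H:5](c1ccccc1F)[C:9]#[CH:3]>>C[S@:8]([CH:3]=[C:9]=[CH:5]c1ccccc1F)=[O:6]`, which bonds change and what barrier and reaction energy each of four levels of theory gives on a common set of optimised structures.

C3-S8 has to form and C5-O6 has to break. In the reactant, S8 carries a methyl group and is bonded to O6, and O6 sits on C5. C5 also bears the fluorophenyl ring and one hydrogen, and it is joined to C9, which is triply bonded to the terminal carbon C3. In the product, S8 holds the methyl group, O6 and C3, while the chain C3, C9, C5 is an allene that ends in the fluorophenyl ring. C9-C5 rises to a double bond and O6-S8 rises to a double bond. C3-C9, triple as drawn in the reactant, is double as drawn in the product. As drawn, from left to right, this step is a [2,3]-sigmatropic rearrangement of a propargylic sulfenate to an allenyl sulfoxide. At the saddle point the reacting atoms C3, C9, C5, O6 and S8 form a ring of five atoms.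

The saddle point and the minima on both sides were optimised at B3LYP-D3(BJ)/def2-SVP, and each other level is a single point on those structures. How high is the barrier to making C3-S8 and breaking C5-O6 at that level? How far from that number does each of the other levels stand? What sign does the reaction energy carry at each of them?

Unless something else is named, an energy here is an electronic energy at B3LYP-D3(BJ)/def2-SVP in the gas phase and a barrier is counted from the reactant at its lowest located minimum. For the barrier, the calculation finds a barrier that comes to 16.8 kcal/mol above the reactant at its lowest located minimum, in electronic energy at B3LYP-D3(BJ)/def2-SVP in the gas phase. Across the whole step comes a -0.4 kcal/mol reaction energy between the reactant and the product, each at its lowest located minimum, in electronic energy at B3LYP-D3(BJ)/def2-SVP in the gas phase.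

The next level to take is B3LYP/6-31G(d). Its single point yields a barrier that comes to 16.6 kcal/mol above the reactant at its lowest located minimum, in electronic energy at B3LYP/6-31G(d)//B3LYP-D3(BJ)/def2-SVP in the gas phase. For the two ends of the step it returns a -4.0 kcal/mol reaction energy between the reactant and the product, each at its lowest located minimum, in electronic energy at B3LYP/6-31G(d)//B3LYP-D3(BJ)/def2-SVP in the gas phase. Going from B3LYP-D3(BJ)/def2-SVP to B3LYP/6-31G(d)//B3LYP-D3(BJ)/def2-SVP, in electronic energy in the gas phase, moves the barrier, counted from the reactant at its lowest located minimum, by 0.2 kcal/mol: the two values count as about the same.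

Then comes ωB97X-D/def2-SVP, whose basis set is that of the geometry's own level. Its single point yields a barrier that comes to 25.5 kcal/mol above the reactant at its lowest located minimum, in electronic energy at ωB97X-D/def2-SVP//B3LYP-D3(BJ)/def2-SVP in the gas phase. The two ends of the step stand at a 2.8 kcal/mol reaction energy between the reactant and the product, each at its lowest located minimum, in electronic energy at ωB97X-D/def2-SVP//B3LYP-D3(BJ)/def2-SVP in the gas phase. Going from B3LYP-D3(BJ)/def2-SVP to ωB97X-D/def2-SVP//B3LYP-D3(BJ)/def2-SVP, in electronic energy in the gas phase, raises the barrier, counted from the reactant at its lowest located minimum, by 8.7 kcal/mol.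

There remains ωB97M-V/def2-TZVP, which carries a different functional and a different basis set. The saddle point here stands at a barrier that comes to 22.2 kcal/mol above the reactant at its lowest located minimum, in electronic energy at ωB97M-V/def2-TZVP//B3LYP-D3(BJ)/def2-SVP in the gas phase. For the whole step this level returns a -6.9 kcal/mol reaction energy between the reactant and the product, each at its lowest located minimum, in electronic energy at ωB97M-V/def2-TZVP//B3LYP-D3(BJ)/def2-SVP in the gas phase. Going from B3LYP-D3(BJ)/def2-SVP to ωB97M-V/def2-TZVP//B3LYP-D3(BJ)/def2-SVP, in electronic energy in the gas phase, raises the barrier, counted from the reactant at its lowest located minimum, by 5.4 kcal/mol.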